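The structures as drawn, `[CH:1](=[CH2:8])CN(C(=O)c1ncccc1)c1[c:9]c(C#N)c(Cl)cc1>>c1(C#N)c(ccc2N(C(=O)c3ccccn3)C[CH:1][CH2:8][c:9]21)Cl`, fix the surroundings of the reacting atoms. C9 is a carbon of the benzene ring that bears no hydrogen and holds the unpaired electron. One of its ring neighbours carries the cyano group, and the other carries the amide nitrogen. The chlorine stands on the ring carbon next to the cyano-bearing one. Besides the benzene ring, the nitrogen holds a carbonyl group bearing a pyridine ring, and it holds the allyl group. A methylene carbon of that allyl group links the nitrogen to C1, and C1 is double-bonded to the terminal carbon C8.

What happens here is an attack of an aryl radical on an allyl group that makes a six-membered ring.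

C8-C9 forms, and C8-C1 turns into a single bond. No bond breaks as drawn. The new ring runs through C9, C8, C1, the methylene carbon, the nitrogen and the neighbouring ring carbon. In the product the unpaired electron stands on C1.

The drawing gives neither a length nor an energy, and it leaves several questions open. How long is the forming C8-C9 contact at the transition state? How does C8-C1 stand there beside its lengths on the two sides? What is the barrier, and where does the step come to rest?

The drawn double bond appears with C8-C1 measuring 1.32 Å in the path's first minimum. The two reacting bonds show C8-C9 of length 2.38 Å at the transition state and C8-C1 at 1.34 Å in the transition structure. The closed ring carries C8-C9 at 1.51 Å in the path's last minimum and C8-C1 at 1.49 Å in the path's last minimum.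

For the energies, the zero is the minimum on the reactant side, in gas-phase electronic energy.

The origin of both energies and geometries is OrbMol v2, which is a neural network potential.

The ring closure faces a 2.0 kcal/mol barrier. The step as a whole carries a reaction energy of -42.6 kcal/mol between the minima at either end. The path was followed from one initial conformer. The potential approximates ωB97M-V with def2-TZVPD.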